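In the labelled reaction `C[Si](C)(C)O[C:8]1=[CH:6][C@H:1](C)[O:2]1>>C[Si](C)(C)O[C:8](/[CH:6]=[CH:1]/C)=[O:2]`, a trimethylsilyloxy group sits on C8, a methyl group on C1 and one hydrogen on C6. The step drawn here, read from left to right, is a four-electron ring opening of a 2H-oxete. The reactant `C[C@H:1]1[CH:6]=[C:8](O[Si](C)(C)C)[O:2]1` is a four-membered ring of three carbons and one oxygen, with one carbon-carbon double bond inside the ring and the silyl-bearing oxygen outside it. The product `C/[CH:1]=[CH:6]/[C:8](=[O:2])O[Si](C)(C)C` is an open chain, the trimethylsilyl ester of a four-carbon acid with a carbon-carbon double bond drawn trans, and it is an isomer of the reactant. O2-C1 breaks, which opens the ring. No new bond joins two atoms that were unbonded in the reactant; the other changes lie in bonds already present. C8-C6, double in the reactant, drops to a single bond. C6-C1, single in the reactant, rises to a double bond. O2-C8, also single in the reactant, rises to a double bond, and this is the carbonyl group of the ester, with C8 as its carbon and O2 as its oxygen. The silyl-bearing oxygen on C8 becomes the single-bonded oxygen of the ester. C1 is a stereocentre in the reactant and an alkene carbon in the product, where its methyl group and C8 stand trans across the C6-C1 double bond. The class is one in which one molecule becomes another; both reaction energies are differences between the reactant and the product, each at its lowest located minimum, product side less reactant side; the geometries, the harmonic frequencies and the energies all come from one level, B3LYP-D3(BJ)/def2-SVP in the gas phase; 298.15 K, every species an ideal gas at 1 atm. A correction of -0.8 kcal/mol leads from this step's reaction energy of -40.3 kcal/mol in electronic energy to -41.1 kcal/mol in free energy. By itself the entropy term is -0.9 kcal/mol: no molecule is gained or lost, so little free motion is traded for vibration or back; the rest of the correction, +0.1 kcal/mol, is zero-point energy and thermal enthalpy. Over 14,077 computed steps of every class in which one molecule becomes another (up to 26 non-hydrogen atoms), around a median of 0.0 kcal/mol, four in five of the corrections lie from -1.7 kcal/mol to +2.8 kcal/mol; a step of an unknown class can go by its electronic reaction energy alone, give or take 2.8 kcal/mol. Within the class, over 319 counted steps, the correction has its median at -1.3 kcal/mol; -2.0 kcal/mol to -0.7 kcal/mol holds four of five; this step lies inside that range. To estimate the reaction energy in free energy of a further step of this class, take 1.3 kcal/mol off its electronic reaction energy and allow 0.7 kcal/mol (how far that range reaches from its median); it is the correction's spread that the margin measures: how accurate the reaction energy is at this level is another matter. Worked on this step, the rule by the count of molecules keeps -40.3 kcal/mol; computed: -41.1 kcal/mol; 0.8 kcal/mol apart, inside the count's margin of 2.8 kcal/mol. Worked with the class's median, -40.3 kcal/mol less 1.3 kcal/mol comes to -41.6 kcal/mol, 0.5 kcal/mol from the computed -41.1 kcal/mol, inside the class's margin of 0.7 kcal/mol; of the two the class's rule lands nearer.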